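`C[C:1](=[O:3])[C:10](c1ccco1)=[C:2]=[O:4].[CH:9]#[CH:6]`

O3-C9 and C2-C6 have to form in this reaction: `C[C:1](=[O:3])[C:10](c1ccco1)=[C:2]=[O:4].[CH:9]#[CH:6]>>C[c:1]1[o:3][cH:9][cH:6][c:2](=[O:4])[c:10]1-c1ccco1`. The step drawn here, read from left to right, is a [4+2] cycloaddition of an alpha-oxoketene with an alkyne to a 4H-pyran-4-one. And what has to break? Nothing breaks outright: each further change is a change of bond order between atoms that stay joined.

Take the molecule on the left. C10 carries three things: the furan ring, joined through the ring carbon next to the furan oxygen; C1; and C2, by a double bond. C2 is the ketene carbon, which bears O4 by a double bond and has no hydrogen. C1 carries a methyl group and O3 by a double bond, so you are looking at an acetyl group on C10. Count along it and you have a chain of four atoms: O3, C1, C10, C2.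

What about the partner? It is acetylene, with one hydrogen on each of C9 and C6 and a triple bond between them. Which ends meet? O3, at one end of the chain, takes C9, and C2, at the other end, takes C6. O3-C1 drops to a single bond. C1-C10 rises to a double bond. C10-C2 drops to a single bond. C9-C6 drops from a triple to a double bond. Is the furan ring involved? None of its bonds changes as drawn.

What do you get? A new six-membered ring, `C[c:1]1[o:3][cH:9][cH:6][c:2](=[O:4])[c:10]1-c1ccco1`, with O3 as its ring oxygen. C1 now bears the methyl group, C10 the furan ring, C2 the carbonyl oxygen O4, and C9 and C6 their hydrogens.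

Geometries from B3LYP-D3(BJ)/def2-SVP; on them electronic energies in the gas phase, barriers from the separated molecules. +2.8 kcal/mol: by so much this step's barrier moves from B3LYP-D3(BJ)/def2-SVP, 17.5 kcal/mol, to B3LYP-D3(BJ)/def2-TZVP, 20.3 kcal/mol. Its class, 127 steps computed alike, has a median of +3.4 kcal/mol for that change, with eight of ten from +2.9 kcal/mol to +4.1 kcal/mol: this step lies under the lower end of that span. The barrier at B3LYP-D3(BJ)/def2-SVP with the class's median added came within 0.7 kcal/mol of the barrier at B3LYP-D3(BJ)/def2-TZVP in eight of ten or more of these steps: allow for as much on a next step of the class. This step's own sum, 20.9 kcal/mol, misses its barrier at B3LYP-D3(BJ)/def2-TZVP by 0.6 kcal/mol: within the allowance; that allowance is the span's longer side: a step can lie beyond the nearer end of the span and within the allowance; taken as it is, the barrier at B3LYP-D3(BJ)/def2-SVP misses that at B3LYP-D3(BJ)/def2-TZVP by 2.8 kcal/mol; this step is itself among the 127 steps counted.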